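Look at what sits at the reacting atoms in `[CH2:2]=[NH+:4][CH2-:6].c1ccc(C[C:9]#[CH:1])nc1>>c1ccc(C[C:9]2=[CH:1][CH2:2][NH:4][CH2:6]2)nc1`. The step drawn here, read from left to right, is a 1,3-dipolar cycloaddition of an azomethine ylide to an alkyne. The ylide is a chain of three heavy atoms: C2, N4 and C6. C2 and C6 are methylene ends, each with two hydrogens and no other substituent. C2 is double-bonded to N4, N4 carries one hydrogen and the formal positive charge, and C6 carries the formal negative charge. The alkyne partner is a pyridine ring with a side chain of three carbons on the ring carbon next to the ring nitrogen: a methylene group, then C9, then C1. C9 is the inner alkyne carbon, bonded to that methylene group, and C1 is the alkyne end, with one hydrogen. The product is a ring of five atoms, with N4 as its one nitrogen and one carbon-carbon double bond. Two bonds form. The new bond C6-C9 is made at the alkyne carbon with the side chain, and the new bond C1-C2 at the alkyne carbon with the hydrogen. No bond is gone outright: C2-N4 drops to a single bond, and the triple bond C1-C9 becomes a double bond. The product is neutral as drawn, with no formal charge on N4 or C6. By reaction energy is meant the difference between the separate, relaxed molecules of the two sides; the energies are electronic, in the gas phase; both levels are run on one set of geometries, from B3LYP-D3(BJ)/def2-SVP. At M06-2X/def2-TZVP this step's reaction energy is -82.5 kcal/mol; at ωB97M-V/def2-TZVP it is -87.0 kcal/mol: the reaction energy shifts by -4.5 kcal/mol. Among the 482 steps counted for this class, the same change of level shifts the reaction energy by -5.5 kcal/mol in the median, by -6.7 kcal/mol to -4.3 kcal/mol in eight of ten; this step, one of those counted, lies inside that span. On a further step of the class, the reaction energy at ωB97M-V/def2-TZVP is estimated as the one at M06-2X/def2-TZVP less 5.5 kcal/mol, allowing 1.2 kcal/mol, that span's farthest reach from its median; it is the shift's spread that the margin measures: how near either level comes to the true value is another matter. On this step: -82.5 kcal/mol less 5.5 kcal/mol gives -88.0 kcal/mol, where ωB97M-V/def2-TZVP gives -87.0 kcal/mol, a gap of 1.0 kcal/mol, inside the margin.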